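In `C/[N:2]=[CH:7]/N.C[NH:3][CH2:9]C>>C[N:2]([CH:7](N)[NH:3]C)[CH2:9]C` the bonds that have to be made and broken are these: N3-C7 forms, C9-N2 forms, C9-N3 breaks. By its class are meant the steps of two public data sets, computed anew, that share its pattern of bonds formed, broken and changed in order between the same elements.

One reactant, `C/[N:2]=[CH:7]/N`, is an amidine. Its carbon C7 carries one hydrogen and an unsubstituted amino group, and it stands in a double bond to N2. N2 carries a methyl group, and this methyl group and the amino group on C7 are drawn trans across the double bond. The other reactant, `C[CH2:9][NH:3]C`, is a secondary amine. Its nitrogen N3 carries a methyl group, one hydrogen and an ethyl group, and the ethyl group is attached through its methylene carbon C9, which bears two hydrogens and a terminal methyl group. Neither molecule contains a ring, and no atom in either carries a formal charge.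

Four atoms react: N2 and C7 of the amidine, N3 and C9 of the amine. C9-N3 breaks, and the ethyl group leaves N3 for N2. In the same step N3 attaches to C7, and C7-N2 drops to a single bond. At the saddle point the reacting atoms form a ring of four atoms, which runs N2, C7, N3, C9. No hydrogen changes its place, and no bond to the amino group on C7 or to either methyl group on nitrogen changes.

The product is `C[CH2:9][N:2](C)[CH:7](N)[NH:3]C`, and its new bonds are N3-C7 and C9-N2. C7 now has four single bonds, to N2, N3, the amino group and its hydrogen. N2 now bears a methyl group, the ethyl group and C7, while N3 bears a methyl group, one hydrogen and C7.

Electronic energies in the gas phase, barriers from the separated molecules; both levels on geometries from B3LYP-D3(BJ)/def2-SVP. At B3LYP/def2-SVP this step's barrier is 83.1 kcal/mol, at B3LYP-D3(BJ)/def2-SVP 75.5 kcal/mol: a move by -7.6 kcal/mol. Of its class 106 steps are computed alike: for them that move has a median of -6.7 kcal/mol, and eight of ten lie between -8.1 kcal/mol and -5.1 kcal/mol: this step lies inside that span. In eight of ten or more of these steps the class's median, added to the barrier at B3LYP/def2-SVP, gave the barrier at B3LYP-D3(BJ)/def2-SVP to within 1.6 kcal/mol: on a next step of the class computed alike allow for that much. For this step the sum is 76.4 kcal/mol and the barrier at B3LYP-D3(BJ)/def2-SVP 75.5 kcal/mol: 0.9 kcal/mol apart, within the allowance; without the median added the miss is 7.6 kcal/mol; this step is one of the 106 steps counted.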